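Here is the step on the board, `CC(C)(C)[C@@:7]1(C)[C:1](C)=[CH:9][C:3]1=O>>CC(C)(C)/[C:7](C)=[C:1](/C)[CH:9]=[C:3]=O`, and the bond that has to break is C3-C7. No new bond has to be made between atoms that are unbonded in the reactant. Among the bonds that change their order, C3-C9 rises to a double bond, C1-C7 rises to a double bond, and C9-C1 drops to a single bond. Now read the substituents off the drawing: C7 carries a methyl group and a tert-butyl group, C1 carries a methyl group, C9 carries a hydrogen, and C3 carries the oxygen. The four-membered ring of the reactant opens, and the product is an open chain ending in the ketene group.

As drawn, from left to right, this step is an electrocyclic ring opening of a cyclobutenone to a vinylketene.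

So what do you quote when somebody asks for the barrier of this step? Which kind of energy do you mean, and from which point do you count? Let us fix our terms: the level is ωB97M-V/def2-TZVP//B3LYP-D3(BJ)/def2-SVP in the gas phase and the energies are given in electronic energy, unless something else is named; a barrier is counted from the reactant at its lowest located minimum.

Start with the bare electronic energy, where the saddle point stands at a barrier of 35.4 kcal/mol above the reactant at its lowest located minimum, in electronic energy at ωB97M-V/def2-TZVP//B3LYP-D3(BJ)/def2-SVP in the gas phase. What comes next? Bring in zero-point energy and you reach a barrier of 33.6 kcal/mol above the reactant at its lowest located minimum, in electronic energy with zero-point energy at ωB97M-V/def2-TZVP//B3LYP-D3(BJ)/def2-SVP in the gas phase.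

The enthalpy of activation is the difference in enthalpy between the transition state and the reactant, which includes the zero-point and thermal corrections to the electronic energy. For this step the calculation has a barrier of 33.6 kcal/mol above the reactant at its lowest located minimum, in enthalpy at ωB97M-V/def2-TZVP//B3LYP-D3(BJ)/def2-SVP in the gas phase.

And free energy? With harmonic modes you arrive at a barrier of 33.5 kcal/mol above the reactant at its lowest located minimum, in free energy (harmonic, 1 atm) at ωB97M-V/def2-TZVP//B3LYP-D3(BJ)/def2-SVP in the gas phase. Treat the low modes after Grimme and you have a barrier of 33.6 kcal/mol above the reactant at its lowest located minimum, in free energy (low modes after Grimme, 1 atm) at ωB97M-V/def2-TZVP//B3LYP-D3(BJ)/def2-SVP in the gas phase.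

What about the standard state? Change it, keep the harmonic modes, and you find a barrier of 33.5 kcal/mol above the reactant at its lowest located minimum, in free energy (harmonic, 1 M) at ωB97M-V/def2-TZVP//B3LYP-D3(BJ)/def2-SVP in the gas phase. With the low modes after Grimme, the same change gives a barrier of 33.6 kcal/mol above the reactant at its lowest located minimum, in free energy (low modes after Grimme, 1 M) at ωB97M-V/def2-TZVP//B3LYP-D3(BJ)/def2-SVP in the gas phase.

Now the starting point of the count. This step begins from one molecule. Move the zero, and the saddle point stands at a barrier of 35.4 kcal/mol above the minimum at the reactant end of the path, in electronic energy at ωB97M-V/def2-TZVP//B3LYP-D3(BJ)/def2-SVP in the gas phase.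

Where does the step lead? The path ends with an 11.7 kcal/mol reaction energy between the minima at the two ends of the path, in electronic energy at ωB97M-V/def2-TZVP//B3LYP-D3(BJ)/def2-SVP in the gas phase. The geometry level has a 10.4 kcal/mol reaction energy between the minima at the two ends of the path, in electronic energy at B3LYP-D3(BJ)/def2-SVP in the gas phase.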